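Which bonds have to be made and broken in `CO[c:1]1o[cH:4][cH:8][cH:9]1.C1CC([CH:7]=[O:2])C1>>CO[C@:1]12O[C@H:4]([CH:8]=[CH:9]1)[O:2][C@H:7]2C1CCC1`? Two bonds form, C1-C7 and C4-O2. Look at where they start: C1 carries the methoxy group, C7 carries the cyclobutyl group, and C1 and C4 are the two carbons next to the oxygen of the five-membered ring. Now read the rest of the drawing. C7-O2 drops to a single bond. C1-C9 and C8-C4 drop to single bonds, and C9-C8 rises to a double bond. No pair of bonded atoms comes apart in this drawing.

As drawn, from left to right, this step is a hetero-Diels-Alder reaction of a diene with a heterodienophile.

What do you get at the end? C1 and C4 are bridged three ways: by the old ring oxygen, by the unit C9 and C8, and by the new link through C7 and O2.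

Where was the geometry found? The saddle point and the minima on both sides were optimised at B3LYP-D3(BJ)/def2-SVP, and each other level you meet here is a single point on those geometries. That saddle point is exo, and its reacting atoms form a ring of six atoms. Two questions are open. How high is the barrier at each level? And how far does each number lie from the value at the geometry's own level?

The setting, unless another is named: electronic energy, B3LYP-D3(BJ)/def2-SVP, the gas phase, with a barrier measured from the separated molecules. The optimised structures give a barrier of 22.5 kcal/mol above the separated molecules, in electronic energy at B3LYP-D3(BJ)/def2-SVP in the gas phase. The first single point you take brings a barrier of 21.8 kcal/mol above the separated molecules, in electronic energy at M06-2X/6-31G(d)//B3LYP-D3(BJ)/def2-SVP in the gas phase. A second one yields a barrier of 24.8 kcal/mol above the separated molecules, in electronic energy at ωB97M-V/def2-TZVP//B3LYP-D3(BJ)/def2-SVP in the gas phase. Two single points remain, with one name and two basis sets. The one on the basis set you have already met gives a barrier of 24.5 kcal/mol above the separated molecules, in electronic energy at ωB97X-D/def2-SVP//B3LYP-D3(BJ)/def2-SVP in the gas phase. The other comes to a barrier of 26.4 kcal/mol above the separated molecules, in electronic energy at ωB97X-D/6-311+G(d,p)//B3LYP-D3(BJ)/def2-SVP in the gas phase.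

What about the two ends of the path? Take them in the same order. The optimised structures give a reaction energy of 1.9 kcal/mol between the separate, relaxed molecules of the two sides, in electronic energy at B3LYP-D3(BJ)/def2-SVP in the gas phase. The first single point brings a reaction energy of -5.9 kcal/mol between the separate, relaxed molecules of the two sides, in electronic energy at M06-2X/6-31G(d)//B3LYP-D3(BJ)/def2-SVP in the gas phase. The second yields a reaction energy of -2.2 kcal/mol between the separate, relaxed molecules of the two sides, in electronic energy at ωB97M-V/def2-TZVP//B3LYP-D3(BJ)/def2-SVP in the gas phase. The pair with one name gives a reaction energy of -2.2 kcal/mol between the separate, relaxed molecules of the two sides, in electronic energy at ωB97X-D/def2-SVP//B3LYP-D3(BJ)/def2-SVP in the gas phase. Its other member comes to a reaction energy of 0.8 kcal/mol between the separate, relaxed molecules of the two sides, in electronic energy at ωB97X-D/6-311+G(d,p)//B3LYP-D3(BJ)/def2-SVP in the gas phase.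

Now go back to the barriers, and set each one against the geometry's own level. How far off is the first single point? With B3LYP-D3(BJ)/def2-SVP as the reference, M06-2X/6-31G(d)//B3LYP-D3(BJ)/def2-SVP moves the barrier, counted from the separated molecules, by no more than 0.7 kcal/mol, in electronic energy in the gas phase: the two values count as about the same. And the second? With B3LYP-D3(BJ)/def2-SVP as the reference, ωB97M-V/def2-TZVP//B3LYP-D3(BJ)/def2-SVP gives a barrier, counted from the separated molecules, that is 2.3 kcal/mol higher, in electronic energy in the gas phase. Then comes the pair with one name. With B3LYP-D3(BJ)/def2-SVP as the reference, ωB97X-D/def2-SVP//B3LYP-D3(BJ)/def2-SVP gives a barrier, counted from the separated molecules, that is 2.0 kcal/mol higher, in electronic energy in the gas phase. And for its other member, with B3LYP-D3(BJ)/def2-SVP as the reference, ωB97X-D/6-311+G(d,p)//B3LYP-D3(BJ)/def2-SVP gives a barrier, counted from the separated molecules, that is 3.9 kcal/mol higher, in electronic energy in the gas phase.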